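One swap separates the two structures: the methyl member `C[C:1]1(C)[CH2:8][N:7]1[N:2]=O` has two methyl groups on C1, and in the cyanomethyl member `C[C@@]1(CC#N)CN1N=O` one of them is replaced by a cyanomethyl group. Everything else stays put. Both reactants hold a three-membered ring of two carbons and one nitrogen, and the ring nitrogen carries a second nitrogen with a double bond to oxygen.

The step as drawn, for the methyl member, is `C[C:1]1(C)[CH2:8][N:7]1[N:2]=O>>C[C:1](C)=[CH2:8].O=[N+:2]=[N-:7]`. Read off the labels: C1-N7 breaks, C8-N7 breaks, C1-C8 rises to a double bond and N7-N2 rises to a double bond. The ring nitrogen leaves with N2, and the two ring carbons stay behind as the alkene.

Where does the swap sit, then? Directly on C1, an atom that loses a bond in this step. A methylene separates the cyano group itself from C1, and C8 is a plain ring methylene in both members. Two questions for later me: what does the swap do to the barrier, and does it touch C1-N7 alone, C8-N7 as well, or neither?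

Barrier question first. The level is ωB97M-V/def2-TZVP//B3LYP-D3(BJ)/def2-SVP in the gas phase and the energies are given in electronic energy, unless something else is named; a barrier is counted from the reactant at its lowest located minimum. In this pair, going from the methyl member to the cyanomethyl member raises the barrier in electronic energy above the reactant at its lowest located minimum at ωB97M-V/def2-TZVP//B3LYP-D3(BJ)/def2-SVP in the gas phase by 3.6 kcal/mol, from 24.9 kcal/mol to 28.5 kcal/mol.

Now the two transition states, one at a time. Here bond orders are Wiberg bond orders in the IAO basis, at B3LYP-D3(BJ)/def2-SVP. C1 holds the changed group, so I start with the bond from that carbon to the ring nitrogen. Then comes the bond from the ring methylene, and then the mean of the pair. The two members are about the same in the mean share of their change in bond order that the two breaking bonds have made, the share of its change in bond order that C1-N7 has made and the share of its change in bond order that C8-N7 has made, all at the transition state.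

Inside each member, which of the two breaking bonds has come further? C1-N7 is further along than C8-N7 at the transition state of the methyl member, and at the transition state of the cyanomethyl member, C8-N7 is less advanced than C1-N7.

How evenly do the two bonds change? The synchronicity at the transition state of the methyl member, 0.47, is smaller than that at the transition state of the cyanomethyl member, 0.54.

Where does the step end? The ring is gone in both, and each member gives `[N-]=[N+]=O`, along with `C=C(C)C` from the methyl member and `C=C(C)CC#N` from the cyanomethyl member. The reaction energy in electronic energy between the separate, relaxed molecules of the two sides at ωB97M-V/def2-TZVP//B3LYP-D3(BJ)/def2-SVP in the gas phase for the methyl member, -20.6 kcal/mol, and that for the cyanomethyl member, -21.6 kcal/mol, are about the same.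

How far does the barrier gap hang on the method? With the method used for the geometries, the barrier in electronic energy above the reactant at its lowest located minimum at B3LYP-D3(BJ)/def2-SVP in the gas phase for the methyl member, 21.8 kcal/mol, is lower than that for the cyanomethyl member, 24.5 kcal/mol.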